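`CC(C)O[C:1]1=[CH:5][C:8](=O)[C@@H:4]1C>>CC(C)O/[C:1]([CH:5]=[C:8]=O)=[CH:4]/C`

`C[C@@H:4]1[C:8](=O)[CH:5]=[C:1]1c1c(F)c(F)c(F)c(F)c1F>>C/[CH:4]=[C:1](/c1c(F)c(F)c(F)c(F)c1F)[CH:5]=[C:8]=O`

The pair shown is made of two reactions of a single class: from left to right as drawn, an electrocyclic ring opening of a cyclobutenone to a vinylketene each time.

One group is swapped between the two drawings, the group on C1: the isopropoxy member carries an isopropoxy group there, joined through its oxygen, and the pentafluorophenyl member carries a pentafluorophenyl ring, joined through one of its ring carbons. The left-hand side of each reaction is a cyclobutenone, a four-membered ring of carbon atoms with a methyl group on its saturated carbon. Read round that ring, the atoms are C1, C5, C8 and C4: C1 and C5 share the ring double bond, C8 holds the carbonyl oxygen, and C4 holds the methyl group and one hydrogen. The right-hand side of each reaction is an open chain, a vinylketene, with no four-membered ring in it.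

The same bonds change in both reactions. C8-C4 breaks, and that opens the ring. C1-C4 rises to a double bond. C5-C1 drops to a single bond. C8-C5 rises to a double bond, which makes C8 the ketene carbon at the end of the chain. No new pair of atoms becomes bonded.

The changed group sits directly on C1 on both sides, an atom whose bonds change. On the left-hand side, C1 is next to C4, one end of the broken bond, and two bonds from C8, the other end, by way of C5. On the right-hand side, C1 is the branch point of the chain, bonded to the changed group, C4 and C5.

The same structures, optimised at B3LYP-D3(BJ)/def2-SVP, are used for both kinds of energy, and the harmonic frequencies come from that level; right-hand side less left-hand side, taken between the reactant and the product, each at its lowest located minimum: that is either member's reaction energy; the four reaction energies are computed at B3LYP-D3(BJ)/def2-SVP for the gas phase; which member has the lower, that is the more negative, reaction energy is said only for differences above 1.0 kcal/mol; free energy is meant at 298.15 K, with each molecule as an ideal gas at 1 atm.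

Taken in electronic energy, the reaction energy is 3.5 kcal/mol in the isopropoxy member's case and 0.5 kcal/mol in the pentafluorophenyl member's: a difference of 3.0 kcal/mol, and the pentafluorophenyl member lies lower.

In free energy the reaction energy of the isopropoxy member is 0.8 kcal/mol and that of the pentafluorophenyl member -2.5 kcal/mol; the difference comes to 3.3 kcal/mol, and the lower value belongs to the pentafluorophenyl member.

The pentafluorophenyl member's reaction energy less the isopropoxy member's equals the energy of an exchange on paper, in which the pentafluorophenyl member's reaction runs forwards and the isopropoxy member's backwards.

The isopropoxy member's reaction energy shifts by -2.7 kcal/mol between electronic energy and free energy; the pentafluorophenyl member's shifts by -3.0 kcal/mol: the difference goes from -3.0 kcal/mol to -3.3 kcal/mol, a change of 0.3 kcal/mol.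

Within the class (275 counted pairs from 256 reactions), a pair's difference changes by a median of 0.5 kcal/mol, against 2.0 kcal/mol for a reaction energy alone, both as sizes; in eight pairs out of ten the change is 1.0 kcal/mol or less; a lower member can be named in electronic energy in 198 pairs: in free energy the same member is lower in 188, the other in none, and the call is too close in 10; this pair was itself counted.

On a further pair from this class, take the difference as it stands in electronic energy and use that value in free energy: eight pairs out of ten stay within 1.0 kcal/mol; in 188 of the 198 ranked pairs the lower member stays the same; one reaction energy alone shifts by 2.0 kcal/mol in the median, at least double the 0.5 kcal/mol of a difference; the 1.0 kcal/mol reflects how the differences scatter, not how accurate the harmonic treatment is.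

For this pair the rule is off by 0.3 kcal/mol, a miss within the 1.0 kcal/mol that covers eight pairs in ten; the pentafluorophenyl member stays the lower member, in electronic energy and in free energy.

How often such an estimate holds was counted on some computed cases of the class; for further cases it may hold less often.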